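On the left of `[CH:3]#[N+:6][O-:5].COC(=O)[C:4]#[C:2]c1ccccc1>>COC(=O)[c:4]1[cH:3][n:6][o:5][c:2]1-c1ccccc1`, the groups at the reacting atoms can be read directly: C3 carries a single hydrogen, C4 carries a methyl ester group, and C2 carries a phenyl ring.

The step drawn here, read from left to right, is a 1,3-dipolar cycloaddition of a nitrile oxide to an alkyne.

One reactant, `[CH:3]#[N+:6][O-:5]`, is the parent nitrile oxide, a chain of the three atoms C3, N6 and O5, with a formal positive charge on N6 and a formal negative charge on O5. The other, `COC(=O)[C:4]#[C:2]c1ccccc1`, is methyl phenylpropiolate, an alkyne whose triple bond C4-C2 joins the ester-bearing carbon to the phenyl-bearing carbon. The product, `COC(=O)[c:4]1[cH:3][n:6][o:5][c:2]1-c1ccccc1`, is one neutral molecule, an isoxazole with five ring atoms in the order C3, C4, C2, O5, N6. Two bonds are new on the product side: C3-C4 forms between the hydrogen-bearing carbon of the nitrile oxide and the ester-bearing carbon of the alkyne, and O5-C2 forms between the oxygen of the nitrile oxide and the phenyl-bearing carbon. Neither triple bond of the left side remains: C3-N6 and C4-C2 stand on the right as ring bonds of the isoxazole. The formal charges of the left side are absent on the right. The drawing also fixes the orientation: the ester group stands on C4, the ring carbon flanked by C3 and C2, and the phenyl ring stands on C2, the ring carbon flanked by C4 and O5, while the hydrogen on C3 stands next to the ring nitrogen N6.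

Each reaction energy is taken between the separate, relaxed molecules of the two sides; the comparison is of electronic energies in the gas phase; the two levels differ in how the energy is computed, not in the structures: the geometries are those of B3LYP-D3(BJ)/def2-SVP. The reaction energy of this step is -86.9 kcal/mol at B3LYP-D3(BJ)/def2-SVP, -79.6 kcal/mol at B3LYP-D3(BJ)/def2-TZVP, a shift of +7.3 kcal/mol. For this class (231 counted steps), the shift has a median of +6.5 kcal/mol, eight of ten from +5.4 kcal/mol to +7.7 kcal/mol; this step is among those counted and lies inside that span. For a further step of this class, add 6.5 kcal/mol to its reaction energy at B3LYP-D3(BJ)/def2-SVP to estimate the one at B3LYP-D3(BJ)/def2-TZVP, allowing 1.2 kcal/mol (how far that span reaches from its median); the margin is on the shift between the two levels alone, not on how accurate either level is. This step by the rule: -86.9 kcal/mol plus 6.5 kcal/mol comes to -80.4 kcal/mol; at B3LYP-D3(BJ)/def2-TZVP the calculation gives -79.6 kcal/mol, a gap of 0.8 kcal/mol, inside the margin.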